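What do the drawn structures alone say about this step? The reactant `C[C:1]1=[CH:4][C:6]2(N)N[CH:9]12` is bicyclic. A four-membered carbon ring made of C1, C4, C6 and C9 shares the C6-C9 bond with a three-membered ring, whose third atom is a ring nitrogen bearing one hydrogen. C1 carries a methyl group and is drawn with a double bond to C4. C6 carries an amino group in addition to its ring nitrogen. C9 bears one hydrogen and is joined to C1, C6 and that same nitrogen. The product `C[c:1]1[cH:4][c:6](N)[nH][cH:9]1` is one five-membered ring holding the nitrogen and the four labelled carbons, with methyl still on C1 and amino still on C6.

Which bond has to go? The shared bond C6-C9 breaks, and with it the two small rings open into the single five-membered ring. The whole step is `C[C:1]1=[CH:4][C:6]2(N)N[CH:9]12>>C[c:1]1[cH:4][c:6](N)[nH][cH:9]1`. At the saddle point C6 and C9 form a ring of three atoms with the ring nitrogen, while the reacting atoms C1, C4, C6 and C9 make up the four-membered ring.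

What must be known before any barrier is quoted? A barrier is always a barrier at some level. The convention is this: energies are given in electronic energy at B3LYP-D3(BJ)/def2-SVP in the gas phase, unless something else is named, and a barrier is counted from the minimum at the reactant end of the path. The other levels are single points on the structures found there.

Two questions are open. How high is the climb to the opening of C6-C9 at the geometry's own level? How does that number move when the functional and the basis set are exchanged?

For the first question the calculation gives a 15.7 kcal/mol barrier in electronic energy above the minimum at the reactant end of the path at B3LYP-D3(BJ)/def2-SVP in the gas phase. With the same functional and the dispersion term taken off, the calculation gives a 15.9 kcal/mol barrier in electronic energy above the minimum at the reactant end of the path at B3LYP/def2-SVP//B3LYP-D3(BJ)/def2-SVP in the gas phase. Next in the row of functionals, the calculation gives a 19.5 kcal/mol barrier in electronic energy above the minimum at the reactant end of the path at M06-2X/def2-TZVP//B3LYP-D3(BJ)/def2-SVP in the gas phase. The remaining functional yields an 18.9 kcal/mol barrier in electronic energy above the minimum at the reactant end of the path at ωB97M-V/def2-TZVP//B3LYP-D3(BJ)/def2-SVP in the gas phase.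

Where does the path end in energy? At the geometry's own level the calculation gives a reaction energy of -73.2 kcal/mol in electronic energy between the minima at the two ends of the path at B3LYP-D3(BJ)/def2-SVP in the gas phase. Taking off the dispersion term leaves a reaction energy of -72.8 kcal/mol in electronic energy between the minima at the two ends of the path at B3LYP/def2-SVP//B3LYP-D3(BJ)/def2-SVP in the gas phase. The third level gives a reaction energy of -68.4 kcal/mol in electronic energy between the minima at the two ends of the path at M06-2X/def2-TZVP//B3LYP-D3(BJ)/def2-SVP in the gas phase. The fourth gives a reaction energy of -67.7 kcal/mol in electronic energy between the minima at the two ends of the path at ωB97M-V/def2-TZVP//B3LYP-D3(BJ)/def2-SVP in the gas phase.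

Now the second question, with each barrier set against the geometry's own level. What does the dispersion term do to the climb? According to the calculation, at B3LYP-D3(BJ)/def2-SVP, in electronic energy, the D3(BJ) dispersion term moves the barrier, counted from the minimum at the reactant end of the path, by 0.2 kcal/mol, which counts as about the same. And the change of functional and basis set? The calculation finds that going from B3LYP-D3(BJ)/def2-SVP to M06-2X/def2-TZVP//B3LYP-D3(BJ)/def2-SVP, in electronic energy in the gas phase, raises the barrier, counted from the minimum at the reactant end of the path, by 3.8 kcal/mol. For the remaining level it finds that going from B3LYP-D3(BJ)/def2-SVP to ωB97M-V/def2-TZVP//B3LYP-D3(BJ)/def2-SVP, in electronic energy in the gas phase, raises the barrier, counted from the minimum at the reactant end of the path, by 3.3 kcal/mol.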